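`CCC[CH-:7][S@@+:9](C)[C:2](C)(C)[CH3:6]>>CCC[CH2:7][S:9]C.C[C:2](C)=[CH2:6]`

`C[S@+:9]([CH-:7]c1ccco1)[C:2](C)(C)[CH3:6]>>C[S:9][CH2:7]c1ccco1.C[C:2](C)=[CH2:6]`

One class holds both reactions shown: taken from left to right as drawn, either one is an alpha',beta elimination of a free sulfonium ylide over five centres, the ylide carbon taking the beta hydrogen, giving an alkene and a sulfide.

The single change between the two structures is the group on C7: a propyl group in the propyl member, a 2-furyl group in the 2-furyl member. The left-hand side of each reaction holds one molecule, a sulfonium ylide with the formal negative charge on C7 and the formal positive charge on S9. S9 bears three carbon groups: C7, a methyl group and a tert-butyl group attached through C2. C6 is one of the methyl carbons of that tert-butyl group, and it carries H6. The right-hand side holds two uncharged molecules. One is a sulfide, in which S9 links a methyl group to C7; the other is the alkene, which contains C2 and C6. The C7-H6 bond is new on the right-hand side, and C6-C2 rises to a double bond. The C6-H6 and C2-S9 bonds are gone. Both members share these bond changes. The varied group sits on C7, an atom whose bonds change, on both sides of the reaction. On the right-hand side it belongs to the sulfide, on the carbon that is bonded to S9 and H6.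

Neither the kind of energy nor the level changes: each number is an electronic reaction energy at B3LYP-D3(BJ)/def2-SVP; structures are not part of the comparison: reactants and products are the gas-phase ones in both media; lower means further towards the negative; at 1.0 kcal/mol or less apart, two reaction energies are too close to call; for both members the reaction energy is taken between the separate, relaxed molecules of the two sides, right-hand side less left-hand side.

In the gas phase the propyl member shows a reaction energy of -32.8 kcal/mol, the 2-furyl member one of -20.7 kcal/mol; the propyl member's reaction energy is the lower of the two, by 12.1 kcal/mol.

In a conductor-like polarizable continuum model of toluene the reaction energy of the propyl member is -33.2 kcal/mol and that of the 2-furyl member -20.9 kcal/mol: a difference of 12.3 kcal/mol, and the propyl member lies lower.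

The 2-furyl member's reaction energy less the propyl member's equals the energy of an exchange on paper, in which the 2-furyl member's reaction runs forwards and the propyl member's backwards.

The step from the gas phase to the conductor-like model of toluene changes the reaction energy of the propyl member by -0.4 kcal/mol and that of the 2-furyl member by -0.2 kcal/mol; that takes the difference from +12.1 kcal/mol to +12.3 kcal/mol: a change of 0.2 kcal/mol.

For 45 counted pairs from 38 reactions of the class, a reaction energy shifts by 0.5 kcal/mol in the median, a difference by 0.2 kcal/mol (sizes only); eight in ten differences change by 0.5 kcal/mol at most; a lower member is named in the gas phase in 33 pairs; in the conductor-like model of toluene that member stays lower in 32, gives way in none, and the call is too close in 1; the pairs counted for the class include this pair.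

In the case of one more pair from this class, take the difference as it stands in the gas phase and use that value in the conductor-like model of toluene: eight pairs out of ten stay within 0.5 kcal/mol; in 32 of the 33 ranked pairs the lower member stays the same; single reaction energies are shifted at least twice as much, 0.5 kcal/mol against 0.2 kcal/mol in the median; whether the continuum model is right in itself, these counts do not say.

This pair's own difference changes by 0.2 kcal/mol between the two settings, within the rule's 0.5 kcal/mol; the ranking is the same both times: the propyl member lies lower in the gas phase and in the conductor-like model of toluene.

How often such an estimate holds was counted on some computed cases of the class; for further cases it may hold less often.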